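`CC(=O)c1ccc([C@@H:6]2[CH2:1][C:9](=O)[O:5]2)cc1`

The bonds at issue are C1-C6, O5-C9, C1-C9 and C6-O5, all labelled in `CC(=O)c1ccc([C@@H:6]2[CH2:1][C:9](=O)[O:5]2)cc1>>CC(=O)c1ccc([CH:6]=[O:5])cc1.O=[C:9]=[CH2:1]`. As drawn, from left to right, this step is a [2+2] cycloreversion of a beta-lactone to a ketene and a carbonyl compound.

The starting material is one molecule, `CC(=O)c1ccc([C@@H:6]2[CH2:1][C:9](=O)[O:5]2)cc1`. Its four-membered ring runs from C6 to C1, on to C9, on to O5 and back to C6. C6 carries one hydrogen and the benzene ring, and it is the one stereocentre of the molecule. C1 is a plain methylene carbon with two hydrogens, standing between C6 and C9. C9 is the carbonyl carbon of the ring ester, and its carbonyl oxygen carries no label. O5 is the ring oxygen, joined by single bonds to C6 and to C9. Para to C6 on the benzene ring stands an acetyl group with a ketone carbonyl of its own, and none of its bonds changes in this step.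

The ring opens at two opposite edges: C1-C6 breaks and O5-C9 breaks. The two ring bonds that remain part company, one in each product. C6-O5 rises to a double bond in `CC(=O)c1ccc([CH:6]=[O:5])cc1`, where C6 is now an aldehyde carbon bearing its hydrogen and the benzene ring, and the stereocentre is gone. C1-C9 rises to a double bond in `[CH2:1]=[C:9]=O`, where C9 now bears two double bonds, one to C1 and one to its carbonyl oxygen, and C1 keeps its two hydrogens. One molecule goes in and two come out, with no other reagent taking part.

Barriers from the reactant at its lowest located minimum, in electronic energy, in the gas phase, on geometries optimised at B3LYP-D3(BJ)/def2-SVP. Between B3LYP-D3(BJ)/def2-SVP and ωB97M-V/def2-TZVP this step's barrier moves by +6.9 kcal/mol: from 49.3 kcal/mol to 56.2 kcal/mol. The 161 steps of its class computed alike show +5.4 kcal/mol in the median for that change, eight of ten between +3.5 kcal/mol and +7.9 kcal/mol: this step lies inside that span. A next step of this class computed alike: its barrier at B3LYP-D3(BJ)/def2-SVP plus the class's median, give or take 2.5 kcal/mol, is what to expect at ωB97M-V/def2-TZVP: it held in eight of ten or more of these steps. For this step the sum is 54.7 kcal/mol and the barrier at ωB97M-V/def2-TZVP 56.2 kcal/mol: 1.5 kcal/mol apart, within the allowance.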